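A: How high is the barrier for turning this molecule about its central bond?

B: Let us read the drawing first. `C[CH2:4][n:5]1cn[cH:2][c:6]1-[c:10]1[cH:3][nH]c2ccc(OC(F)(F)F)[cH:7][c:8]21`

A: I see an imidazole ring and an indole, joined by a single bond from C6 to C10. C6 sits in the imidazole ring between C2 and N5, and C10 sits in the pyrrole part of the indole between C3 and C8.

B: The imidazole nitrogen N5 carries an ethyl group, with H4 on the carbon attached to N5. The indole keeps a hydrogen on its ring nitrogen. Its benzene ring carries a trifluoromethoxy group on the carbon next to the one that holds H7, and that carbon with H7 is bonded to C8.

A: The trifluoromethoxy group then sits on the far edge of the indole, away from C10. What kind of motion is this?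

B: The motion is a rotation about the bond between two aromatic rings, by way of the flat form.

A: Which atoms stand on either side of that bond?

B: Of the four atoms beside the axis, C3 bears a hydrogen, C8 belongs to a fused ring, C2 bears a hydrogen and N5 bears a methylene carbon.

A: Which pairs meet on the way through?

B: Going through the plane brings C8 past C2 and C3 past N5. Only this passage was computed, not the one that brings C8 past N5.

A: What does the geometry do along the way?

B: The twist of one ring against the other goes from about 90° at the start to 1° at the saddle point and to about 50° at the end. The torsion C8-C10-C6-N5 is 180° at the saddle point.

A: How near do the hydrogens on the facing atoms come?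

B: H7···H2 closes to 1.95 Å at the saddle point, and H3···H4 closes to 2.02 Å at the saddle point.

A: Does the framework around the bond give way?

B: The angle C10-C6-N5 goes from 123° at the start to 126° at the saddle point and to 125° at the end. C10-C6 moves from 1.47 Å through 1.46 Å at the saddle point to 1.46 Å.

A: And the energies, how are they counted?

B: The medium is the gas phase, the energy electronic, the zero the starting minimum. Trained on ωB97M-V/def2-TZVPD data, the neural network potential OrbMol v2 supplied geometries and energies; only one starting conformer was followed.

A: What stands between the two minima?

B: The path crosses a saddle point 3.8 kcal/mol above the start.

A: And seen from the far side?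

B: There the path offers a return barrier of 2.6 kcal/mol.

A: Where does the step leave the molecule?

B: The step ends 1.2 kcal/mol above where it began.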